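Take `C[O:6][c:8]1ccc[cH:2][c:1]1-[c:9]1[cH:3]ccn2nc(Nc3ccccc3)[n:10][c:4]21`, case A, and start at the phenyl ring at the far end. An amino nitrogen ties that ring to a carbon of a triazole ring, with N10 among the nitrogens of that ring. The triazole is fused to a pyridine ring, and the fusion edge runs from C4 to a ring nitrogen. From C4 the walk steps to C9, and C1-C9 then leads into a benzene ring carrying a methoxy group.

The energies and coordinates are those of the neural network potential OrbMol v2.

Now take `C[O:14][c:18]1cc(F)c[cH:17][c:11]1-[c:16]1[c:12](/C=N/NCCN2CCC[C@@H](C(=O)O)C2)ccc[cH:13]1`, case B, and start at the carboxylic acid on the piperidine ring. From the ring nitrogen an ethylene chain runs to an amino nitrogen, then to a second nitrogen, then to an imine carbon attached at C12 of a benzene ring. C16 stands next to C12, and C11-C16 leads into another benzene ring, which carries a methoxy group and, opposite C11, a fluorine.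

Each shows the passage of two linked aromatic rings through one plane.

At the moving part the drawings share a methoxy-bearing benzene ring. They part on the other side of the axis, where case A has a fused ring pair and case B has a single benzene ring with a chain on it.

Start with the neighbours in case A. Of the four atoms beside the axis of case A, C8 bears a methoxy group, C2 bears a hydrogen, C4 belongs to a fused ring and C3 bears a hydrogen. In the flat form of case A C8 lines up with C3, and C2 with C4.

Barriers start from the first minimum, in gas-phase electronic energy.

The passage costs a 4.0 kcal/mol barrier for case A.

One starting conformer of each molecule was followed.

End minus start of case A is 0.0 kcal/mol, too little to call one the lower. The angle between the two ring planes of case A reads 0° in the transition state, against about 45° before the turn and about 45° after the turn. The torsion angle C8-C1-C9-C4 of case A measures 180° at the saddle point.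

Now watch the atoms meeting at each edge. Where C8 of case A passes C3, O6···H3 closes to 1.98 Å at the saddle. At the saddle point, where C2 of case A meets C4, H2···N10 is down to 2.05 Å.

The potential imitates ωB97M-V in def2-TZVPD.

The bond itself and its neighbouring angle are worth a glance. C1-C9 of case A goes from 1.48 Å before the turn to 1.50 Å at the saddle point and to 1.48 Å after the turn. The angle C1-C9-C3 of case A reads 124° in the transition state, against 123° before the turn and 123° after the turn.

Now walk the same ground in case B. Around C11-C16 of case B, C12 bears an alkene or imine carbon, C13 bears a hydrogen, C18 bears a methoxy group and C17 bears a hydrogen. In the flat form of case B C18 lines up with C13, and C17 with C12. The same passage takes a barrier of 14.9 kcal/mol for case B. End minus start of case B is 0.3 kcal/mol, too little to call one the lower. Before the turn the angle between the two ring planes of case B is about 65°, at the saddle point 4°, after the turn about 60°. At the transition state, where C18 of case B meets C13, O14···H13 is down to 1.96 Å.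

Each molecule has one computed transition state here, and others may exist.

Put the two turns side by side.

From case A to case B the barrier goes up by 10.9 kcal/mol.

Look at the drawings again: case B brings the imine chain on C12, the piperidine ring and the fluorine, and case A brings the fused ring pair, with N10 bonded to C4, and the phenyl end.

These molecules differ in more than the groups beside the axis.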